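`C=[C:3](/[CH:7]=[CH:8]\C)[N:5](N)O`

One new bond has to be made, N5-C8, and as drawn no bond has to be broken. The reactant is `C=[C:3](/[CH:7]=[CH:8]\C)[N:5](N)O`. In it N5 sits on C3 and carries an amino group and a hydroxyl group. C3 also bears a methylene group and the chain that runs through C7 to C8, and C8 ends in a methyl group.

The product is `C=[C:3]1[CH-:7][C@@H:8](C)[N@+:5]1(N)O`. Here N5 is joined to C8, so a ring of four atoms has closed: C3, C7, C8 and N5. In the drawing N5 now has four substituents and a positive formal charge, and C7 has a negative one. The C7-C8 bond drops to a single bond. The methylene group on C3 is drawn unchanged.

The whole change reads `C=[C:3](/[CH:7]=[CH:8]\C)[N:5](N)O>>C=[C:3]1[CH-:7][C@@H:8](C)[N@+:5]1(N)O`. The reacting atoms form a ring of four atoms at the saddle point as well.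

Several things are open. How many stages does the path have? Where on it does the transition state lie? How high is the barrier? And how long is the nitrogen-carbon contact at the points along the way?

The number of stages comes ahead of the rest. In the calculation, the path has a single stage.

To follow that path, a convention for energies and one for bonding are needed. For the energies, the level is B3LYP-D3(BJ)/def2-SVP in the gas phase and the energies are given in electronic energy, unless something else is named; a barrier is counted from the minimum at the reactant end of the path. For the bonding, the bond orders are of Wiberg's kind, in the IAO basis.

Now the reactant end of the stretch. The thing to look at is the distance between N5 and C8, and the energy that goes with it. The computed path shows that at 5% of the stretch of the path in which the bonds change the electronic energy at B3LYP-D3(BJ)/def2-SVP in the gas phase is 37.9 kcal/mol above the minimum at the reactant end of the path, with N5-C8 at 2.34 Å (bond order 0.06).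

What to look at next is the same pair of atoms further on, and the place where their bond stands midway. According to the bond orders, N5-C8 is half changed at 59% of the stretch of the path in which the bonds change.

Where is the top of the path? The transition state lies at 71% of that stretch. How does that place rank against the progress of the bonds? Judged by how far the bond changes have come, the transition state is late.

At the top itself the question is how long the contact is and how much bond order it carries. There, at 71% of the stretch of the path in which the bonds change the electronic energy at B3LYP-D3(BJ)/def2-SVP in the gas phase is 66.1 kcal/mol above the minimum at the reactant end of the path, with N5-C8 at 1.86 Å (bond order 0.56).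

That leaves the height of the barrier. The path's own level yields a barrier in electronic energy above the minimum at the reactant end of the path at B3LYP-D3(BJ)/def2-SVP in the gas phase that comes to 66.1 kcal/mol. A second energy on the same geometry gives a barrier in electronic energy above the minimum at the reactant end of the path at ωB97M-V/def2-TZVP//B3LYP-D3(BJ)/def2-SVP in the gas phase that comes to 65.3 kcal/mol.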